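`N(/[N:1]=[CH:7]/[c:6]1[n:14]n[c:4]([CH3:8])[n:12]1-[c:9]1[c:11]([C@@H:13](c2c(cccc2)Cl)[NH2:3])cc(c[cH:2]1)Cl)(C)C`

The N12-C9 bond is the part that moves, and it ties a triazole ring to a benzene ring: `N(/[N:1]=[CH:7]/[c:6]1[n:14]n[c:4]([CH3:8])[n:12]1-[c:9]1[c:11]([C@@H:13](c2c(cccc2)Cl)[NH2:3])cc(c[cH:2]1)Cl)(C)C`.
The step is a biaryl-type turn through the plane.
I look first at what flanks that bond.
Around N12-C9, C4 bears a methyl group, C6 bears an alkene or imine carbon, C11 bears a branched alkyl carbon and C2 bears a hydrogen.
Geometries and energies rest on a neural network potential named OrbMol v2.
I keep reading the drawing. C7 carries a double bond to N1, and N1 holds a dimethylamino group. C13 is a stereocentre, and it holds an amino group, a hydrogen and a chlorinated phenyl ring. A ring nitrogen, N14, sits beside C6 and carries no group. Chlorine sits on the benzene ring opposite C9. I picture the triazole ring held still and the benzene ring swinging around the bond. Each ring then shows two edges to the other.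

The drawing leaves me with questions. Which groups meet as the rings pass each other? How far do the ring planes swing? Which contacts tighten on each edge? Do the side arms stay still? How much energy does the passage take? Does the finish sit level with the outset?

In the flat form C4 lines up with C2, and C6 with C11. The angle between the two ring planes goes from about 65° at the outset to 8° at the top and to about 80° at the finish. I check the axis itself. The torsion C4-N12-C9-C11 measures 178° at the top.
I go to the edges now. Where C4 passes C2, H8···H2 closes to 1.87 Å at the top. On the edge where C6 faces C11, the closest contact at the top is C7···H13 at 2.00 Å.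
Then I follow the arms. A turn about C6-C7 comes with the motion. A turn about C11-C13 comes with the motion. At the top the torsion angle C9-C11-C13-N3 comes to -111°.
The potential imitates ωB97M-V/def2-TZVPD.
Now I turn to the energies.
Counting starts at the first minimum, with gas-phase electronic energy.
I read a 32.8 kcal/mol barrier.
The path was traced from a single initial conformer.
The step ends 2.1 kcal/mol above its start. I also note 30.7 kcal/mol for the reverse step.
Only this passage was computed, not the one that brings C4 past C11.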